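`C[BH-:3](C)[O+:5]=[CH:6]C1CCC1`

Two methyl groups sit on B3 beside H3, and C6 carries a cyclobutyl ring and one hydrogen of its own: `C[BH-:3](C)[O+:5]=[CH:6]C1CCC1>>C[B:3](C)[O:5][CH2:6]C1CCC1`. The ring has four carbons, all saturated, and one of them is the point of attachment. Worth keeping straight: the starting molecule is one species, the adduct of dimethylborane and cyclobutanecarbaldehyde, held together by the bond between B3 and O5. As drawn, B3 carries a formal negative charge, O5 a formal positive one, and O5 is double-bonded to C6. C6 lies two bonds from B3, with O5 between them. In the one step drawn, H3 moves across from boron to carbon: B3-H3 breaks, H3-C6 forms, and C6-O5 drops to a single bond. Both formal charges are gone in the product, where C6 bears the former H3 as its second hydrogen and B3 has three bonds.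

For this reaction's class there is a card (the numbers of one class's reactions, counted together), made from 33 reactions that we computed ourselves; as drawn, each is a hydride shift from boron to carbon in the Lewis adduct of a borane and a carbonyl compound; these reactions all start from the adduct of an aldehyde whose formyl group stands on a saturated carbon or an aromatic ring, or a ketone, and borane or dimethylborane, and have their barrier counted from that adduct, not from the free reactants. Measured from the minimum at the reactant end of the path, every barrier here is an electronic energy at ωB97M-V/def2-TZVP//B3LYP-D3(BJ)/def2-SVP in the gas phase. Half of the card's barriers lie under 13.2 kcal/mol, half over it; the middle eight tenths reach from 10.3 kcal/mol to 14.2 kcal/mol. The card's test on itself: each member is left out in turn and given the median of the others; the mean absolute error is 1.3 kcal/mol, and 82% of the estimates lie within two kcal/mol. The card's estimate for this reaction, made without it, comes to 13.3 kcal/mol. This reaction's barrier from the calculation itself is 10.0 kcal/mol. Of the card's barriers eight in ten fill a range, and this one lies under its lower end. By 3.3 kcal/mol the estimate is too high: a miss larger than the card's mean error, 1.3 kcal/mol. At the saddle point, the card has H3-C6 between 1.92 Å and 2.11 Å in eight of ten reactions and estimates 1.99 Å; calculated: 1.92 Å; the card has B3-H3 between 1.24 Å and 1.26 Å in eight of ten reactions and estimates 1.25 Å; calculated: 1.26 Å.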